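`O=[C:8]=[C:5](Cl)Cl.CC[C:3]#[C:4]C1CCC1`

Exam question: what happens to the ring closure of dichloroketene with an alkyne when the cyclobutyl group on C4 of the alkyne is replaced by a methoxycarbonyloxy group?

Two bonds have to be made in `O=[C:8]=[C:5](Cl)Cl.CC[C:3]#[C:4]C1CCC1>>CC[C:3]1=[C:4](C2CCC2)[C:8](=O)[C:5]1(Cl)Cl`: C5-C3 and C8-C4. In the same step C5-C8 drops to a single bond, and the triple bond C4-C3 ends as a double bond. The product of this addition is a four-membered ring with a ketone group in it and two chlorine atoms on the carbon beside that ketone group.

The ketene `O=C=C(Cl)Cl` is common to both members. The alkyne of the cyclobutyl member is `CC[C:3]#[C:4]C1CCC1`, and that of the methoxycarbonyloxy member is `CC[C:3]#[C:4]OC(=O)OC`, which closes to `CC[C:3]1=[C:4](OC(=O)OC)[C:8](=O)[C:5]1(Cl)Cl`. The ethyl group on C3 stays the same. The one change sits directly on C4, an atom that gains a bond: the cyclobutyl group is joined to it through carbon, the methoxycarbonyloxy group through oxygen. C3, the other alkyne carbon, is one bond away from the changed group.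

Three things are open. What does the change do to the barrier? Which new bond has come further at each transition state? What charge do the alkyne carbons carry there?

For the energies, unless something else is named, an energy here is an electronic energy at ωB97M-V/def2-TZVP on geometries from B3LYP-D3(BJ)/def2-SVP in the gas phase and a barrier is counted from the complex of the two partners. In the calculation, going from the cyclobutyl member to the methoxycarbonyloxy member raises the barrier in electronic energy above the complex of the two partners at ωB97M-V/def2-TZVP//B3LYP-D3(BJ)/def2-SVP in the gas phase by 1.8 kcal/mol, from 15.5 kcal/mol to 17.3 kcal/mol.

Now the two transition states, where bond orders are Wiberg bond orders in the IAO basis and charges are IAO charges, at B3LYP-D3(BJ)/def2-SVP. The changed group stands on C4. The bond to ask about next is therefore C8-C4, and then its partner C5-C3. Here at the transition state of the cyclobutyl member, C5-C3 is less advanced than C8-C4, and at the transition state of the methoxycarbonyloxy member, C8-C4 is further along than C5-C3.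

How far have the forming bonds come in each member? The optimised structures place them as follows: the mean share of their change in bond order that the two forming bonds have made at the transition state of the cyclobutyl member, 36%, is larger than that at the transition state of the methoxycarbonyloxy member, 20%. Along the path, the transition state is early in both members.

How evenly do the two bonds change? For this measure, the synchronicity at the transition state of the cyclobutyl member, 0.35, is larger than that at the transition state of the methoxycarbonyloxy member, 0.28.

Where does each path end? Between the two ends of the path, the reaction energy in electronic energy between the minima at the two ends of the path at ωB97M-V/def2-TZVP//B3LYP-D3(BJ)/def2-SVP in the gas phase for the methoxycarbonyloxy member, -63.1 kcal/mol, is lower than that for the cyclobutyl member, -53.2 kcal/mol.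

The charges remain, beginning at the ketene. At C5, the charge on C5 at the transition state of the cyclobutyl member, -0.21 e, and that at the transition state of the methoxycarbonyloxy member, -0.23 e, are about the same. C8 is the ketene carbon that bonds to C4: the cyclobutyl member shows a charge of 0.30 e on C8 at the transition state of the cyclobutyl member, and the methoxycarbonyloxy member shows a charge of 0.32 e on C8 at the transition state of the methoxycarbonyloxy member.

Then the alkyne carbons. At C4, the atom that carries the changed group, the charge on C4 at the transition state of the methoxycarbonyloxy member, 0.15 e, is more positive than that at the transition state of the cyclobutyl member, -0.01 e. At its neighbour, the charge on C3 at the transition state of the methoxycarbonyloxy member, 0.04 e, is more negative than that at the transition state of the cyclobutyl member, 0.10 e.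

Does the charge on C3 go along with the barrier in this pair?

In this pair the lower barrier in electronic energy above the complex of the two partners at ωB97M-V/def2-TZVP//B3LYP-D3(BJ)/def2-SVP in the gas phase goes with the more positive charge on C3 at the transition state.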